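`C[Si](C)(C)/[CH:3]=[CH:6]/[CH2:4][B:2](Cl)Cl>>C[Si](C)(C)[C@H:3]([CH:6]=[CH2:4])[B:2](Cl)Cl`

`Cl[B:2](Cl)[CH2:4]/[CH:6]=[CH:3]/Oc1ccccc1>>Cl[B:2](Cl)[C@@H:3](Oc1ccccc1)[CH:6]=[CH2:4]`

Each of the two reactions drawn here, read from left to right, is a 1,3-borotropic shift of an allylboron compound.

The trimethylsilyl member and the phenoxy member differ in one group, the one on C3: the trimethylsilyl member has a trimethylsilyl group there, attached through silicon, and the phenoxy member has a phenoxy group, attached through oxygen. The rest of the skeleton is the same in both. Each starting material is a three-carbon chain with a boron at one end: B2 carries two chlorines and sits on the methylene carbon C4, C4 is joined to C6, and C6 is double-bonded to C3. In both reactions the boron changes ends of the chain. B2-C3 forms and B2-C4 breaks, while C4-C6 rises to a double bond and C6-C3 drops to a single bond. The changed group sits directly on a reacting atom, C3. In the phenoxy member, the benzene ring hangs on the oxygen, and none of its bonds changes. Each product has a methylene end at C4, double-bonded to C6. C6 is joined to C3, which now bears boron with its two chlorines, one hydrogen and the changed group, and is a stereocentre.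

At 1.0 kcal/mol or less a gap counts as too close to call; for either member a barrier is the height above the reactant at its lowest located minimum; the barriers are given at B3LYP-D3(BJ)/def2-SVP, in the gas phase, all of them; each structure is optimised at B3LYP-D3(BJ)/def2-SVP, and the harmonic frequencies are computed on it at the same level; for the free energies every molecule counts as an ideal gas at 1 atm and 298.15 K.

In electronic energy one finds a barrier of 21.2 kcal/mol for the trimethylsilyl member and of 27.1 kcal/mol for the phenoxy member; between the two lies a gap of 5.9 kcal/mol, the trimethylsilyl member being the lower.

The trimethylsilyl member's barrier stands at 23.8 kcal/mol and the phenoxy member's at 28.8 kcal/mol in free energy, a gap of 5.0 kcal/mol with the trimethylsilyl member as the lower.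

The barriers move by +2.6 kcal/mol for the trimethylsilyl member and by +1.7 kcal/mol for the phenoxy member between electronic energy and free energy: the gap (the phenoxy member's barrier less the trimethylsilyl member's) goes from +5.9 kcal/mol to +5.0 kcal/mol and so moves by 0.9 kcal/mol.

For the 90 pairs counted in this class, which 91 reactions make up, the same change of the kind of energy moves a barrier by 2.5 kcal/mol in the median and a pair's gap by 0.6 kcal/mol, sizes without sign; eight of ten gaps move by 1.0 kcal/mol or less; 56 of the pairs have a gap that is called in electronic energy: in free energy the order is kept in 52 of these, turned round in none and too close to call in 4; the count takes in this pair too.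

For a further pair of this class, the estimate of the gap in free energy is the gap in electronic energy, to within 1.0 kcal/mol in eight cases of ten; the barriers themselves move at least twice as far: 2.5 kcal/mol in the median against 0.6 kcal/mol; what is counted is what the change of the kind of energy does to a pair's gap, not the error of the harmonic treatment.

This pair's gap moves by 0.9 kcal/mol, within the allowance of 1.0 kcal/mol; and the order stands: the lower barrier is the trimethylsilyl member's in electronic energy and in free energy.

How often such an estimate holds was counted on some computed cases of the class; for further cases it may hold less often.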